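In `C[CH2:9][OH:4].COC(OC)/[CH:7]=[N:6]/C>>C[CH:9]=[O:4].COC(OC)[CH2:7][NH:6]C` the bonds to make are H9-C7 and H4-N6, and the bonds to break are H9-C9 and O4-H4. C9 carries a methyl group, O4, H9 and one further hydrogen, and O4 carries H4. On the other side, C7 is joined to N6 by a double bond, N6 carries a methyl group, and C7 carries a carbon with two methoxy groups. That carbon and its methoxy groups are drawn alike on both sides. H9 passes from carbon to carbon, and H4 passes from oxygen to nitrogen. C9-O4 rises to a double bond, and C7-N6 drops to a single bond.

The step drawn here, read from left to right, is an uncatalysed transfer of two hydrogens from an alcohol to an imine.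

Where was the saddle point of this step found? It was optimised at B3LYP-D3(BJ)/def2-SVP in gas phase, and the minima on both sides were optimised in the same way. Every other level in this account is a single point on those optimised structures.

How high is the saddle point above the alcohol and the imine, each taken alone? The level is B3LYP-D3(BJ)/def2-SVP in the gas phase, the energies are given in electronic energy and a barrier is counted from the separated molecules, unless something else is named. The two molecules have to pass a barrier of 18.6 kcal/mol above the separated molecules, in electronic energy at B3LYP-D3(BJ)/def2-SVP in the gas phase.

What comes out when the functional stays and the basis set is the other one, at B3LYP-D3(BJ)/def2-TZVP? The single point on the saddle point and the minima gives a barrier of 25.1 kcal/mol above the separated molecules, in electronic energy at B3LYP-D3(BJ)/def2-TZVP//B3LYP-D3(BJ)/def2-SVP in the gas phase.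

And with another functional on that basis set, at PBE0-D3(BJ)/def2-TZVP? Here the step has a barrier of 22.6 kcal/mol above the separated molecules, in electronic energy at PBE0-D3(BJ)/def2-TZVP//B3LYP-D3(BJ)/def2-SVP in the gas phase.

One functional remains to be asked, at ωB97M-V/def2-TZVP. The calculation arrives at a barrier of 29.6 kcal/mol above the separated molecules, in electronic energy at ωB97M-V/def2-TZVP//B3LYP-D3(BJ)/def2-SVP in the gas phase.

What separates the two sides of the reaction, the alcohol and imine on the left and the carbonyl compound and amine on the right? The optimised molecules of the two sides have a reaction energy of -9.1 kcal/mol between the separate, relaxed molecules of the two sides, in electronic energy at B3LYP-D3(BJ)/def2-SVP in the gas phase. The next single point, with the functional unchanged, has a reaction energy of -6.8 kcal/mol between the separate, relaxed molecules of the two sides, in electronic energy at B3LYP-D3(BJ)/def2-TZVP//B3LYP-D3(BJ)/def2-SVP in the gas phase. Another functional on that basis set gives a reaction energy of -7.3 kcal/mol between the separate, relaxed molecules of the two sides, in electronic energy at PBE0-D3(BJ)/def2-TZVP//B3LYP-D3(BJ)/def2-SVP in the gas phase. The remaining functional gives a reaction energy of -7.4 kcal/mol between the separate, relaxed molecules of the two sides, in electronic energy at ωB97M-V/def2-TZVP//B3LYP-D3(BJ)/def2-SVP in the gas phase.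

How far, then, does each barrier stand from the one at the level of the optimisation? The order of levels stays as before. With the functional unchanged, from B3LYP-D3(BJ)/def2-SVP to B3LYP-D3(BJ)/def2-TZVP//B3LYP-D3(BJ)/def2-SVP the barrier, counted from the separated molecules, rises by 6.5 kcal/mol; both barriers are in electronic energy in the gas phase. The next pair differs in both functional and basis set, and from B3LYP-D3(BJ)/def2-SVP to PBE0-D3(BJ)/def2-TZVP//B3LYP-D3(BJ)/def2-SVP the barrier, counted from the separated molecules, rises by 4.0 kcal/mol; both barriers are in electronic energy in the gas phase. The remaining pair differs in both as well, and from B3LYP-D3(BJ)/def2-SVP to ωB97M-V/def2-TZVP//B3LYP-D3(BJ)/def2-SVP the barrier, counted from the separated molecules, rises by 11.0 kcal/mol; both barriers are in electronic energy in the gas phase.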